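`N#CC[C@H:4]1[CH2:1][C:6](=O)[O:8]1>>N#CC[CH:4]=[CH2:1].O=[C:6]=[O:8]`

`O=[C:6]1[CH2:1][C@H:4](c2ccncc2)[O:8]1>>O=[C:6]=[O:8].c1cc([CH:4]=[CH2:1])ccn1`

One class holds both reactions shown: taken from left to right as drawn, either one is a loss of carbon dioxide from a beta-lactone ([2+2] cycloreversion to an alkene).

Both reactions start from the same core: a four-membered lactone ring bearing a single substituent. Going round that ring, C1 is a methylene carbon lying between C4 and the carbonyl carbon C6, O8 links C6 back to C4, and C4 carries a hydrogen and the substituent. The left-hand side of each reaction holds this one molecule. The right-hand side holds two: carbon dioxide, made up of C6, O8 and the carbonyl oxygen, and an alkene built on C1 and C4. Two ring bonds are gone on the right, C1-C6 and C4-O8. In their place, C1-C4 rises to a double bond and O8-C6 rises to a double bond.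

The one group that changes is the group on C4. In the cyanomethyl member it is bonded to C4 through its methylene carbon, and the cyano group stands on that methylene carbon. In the 4-pyridyl member it is a pyridine ring, bonded to C4 through the ring carbon opposite the nitrogen. On the left-hand side each group sits directly on the ring atom C4. On the right-hand side it sits directly on the alkene carbon C4, with C1 as the methylene end.

The reaction energies compared come from the single level B3LYP-D3(BJ)/def2-SVP, for the gas phase; for both members the reaction energy is taken between the separate, relaxed molecules of the two sides, right-hand side less left-hand side; a difference of 1.0 kcal/mol or less is too close to call; above that, the lower reaction energy is the more negative or less positive one; structures are not part of the comparison: reactants and products are those of B3LYP-D3(BJ)/def2-SVP, and so are the harmonic frequencies; each free energy is that of ideal gases at 1 atm and 298.15 K; one molecule ends as two in both reactions: translation and rotation are gained at the cost of vibration, a gain of entropy that the free energy counts and the electronic energy does not.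

The cyanomethyl member's reaction energy in electronic energy amounts to -9.2 kcal/mol, the 4-pyridyl member's to -11.8 kcal/mol: the 4-pyridyl member is lower in reaction energy by 2.6 kcal/mol.

The reaction energies in free energy are -22.7 kcal/mol (the cyanomethyl member) and -25.2 kcal/mol (the 4-pyridyl member); the difference comes to 2.5 kcal/mol, and the lower value belongs to the 4-pyridyl member.

Run the 4-pyridyl member's reaction forwards and the cyanomethyl member's backwards, on paper: the energy of that exchange is the 4-pyridyl member's reaction energy less the cyanomethyl member's.

The cyanomethyl member's reaction energy shifts by -13.5 kcal/mol between electronic energy and free energy; the 4-pyridyl member's shifts by -13.4 kcal/mol: the difference goes from -2.6 kcal/mol to -2.5 kcal/mol, a change of 0.1 kcal/mol.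

Within the class (196 counted pairs from 106 reactions), a reaction energy shifts by 13.7 kcal/mol in the median, a difference by 0.4 kcal/mol (sizes only); eight in ten differences change by 0.7 kcal/mol at most; 140 pairs can be ranked in electronic energy, and in free energy the ranking is unchanged in 133, reversed in none and lost, as too close, in 7; that count includes this pair.

On a further pair from this class, no correction is applied: the difference in electronic energy is taken over in free energy, and eight times out of ten that misses by 0.7 kcal/mol or less; in 133 of the 140 ranked pairs the lower member stays the same; the 0.4 kcal/mol of a difference compares with 13.7 kcal/mol for a reaction energy on its own: at least double; the 0.7 kcal/mol reflects how the differences scatter, not how accurate the harmonic treatment is.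

This pair: a change of 0.1 kcal/mol in the difference, within the 0.7 kcal/mol that covers eight pairs in ten; and the 4-pyridyl member keeps the lower reaction energy from electronic energy to free energy.

How often such an estimate holds was counted on some computed cases of the class; for further cases it may hold less often.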